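Let's begin with what the forecaster had in front of it: the structures, the bonds that change, the level, the medium and the question. It saw nothing of what the calculation produced, and you are in the same position now. Here is the reaction: `C1[N:9]2[C@@H]([C@@H](CC1)/C=C(\c1cc(ccc1)Cl)c1ccccc1)CCCC2.O=C([CH2:4][Cl:8])NC>>CNC(=O)[CH2:4][N@@+:9]12CCCC[C@@H]1[C@H](/C=C(/c1ccccc1)c1cccc(Cl)c1)CCC2.[Cl-:8]`.

The change drawn is a halide displacement at carbon by a tertiary amine. Read the structures with me. The substrate is built from two six-membered rings that share a nitrogen and a carbon. That shared nitrogen is N9. In the chloroacetamide, C4 carries Cl8 and stands next to the carbonyl carbon. N9-C4 forms and C4-Cl8 breaks. The products are a cation with a formal positive charge on N9 and a chloride ion.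

So how high should the barrier be? The forecaster reasoned that two neutral partners giving a cation and an anion should pay for that separation of charge. It thought the carbonyl group next to C4 should ease the attack. It thought the amide hydrogen could turn toward the departing chloride and help there. The forecaster judged the amine a strongly basic nucleophile. It argued that the ring carbons around N9 should keep the forming bond somewhat long. The barrier was expected to come from a balance of these effects.

And how long should the two changing bonds be? The forecaster pictured C4-Cl8 stretched well beyond its normal length. It expected N9-C4 to remain longer than the final bond.

Now let's turn to the calculation. Energies and geometries were obtained with OrbMol v2, which is a neural network potential. Values are gas-phase electronic energy, measured from the two partners' complex, if nothing else is said.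

What comes out for the height? The calculation arrives at a 28.1 kcal/mol barrier. The blind guess of 23.0 kcal/mol for the barrier lay 5.1 kcal/mol too low. The barrier belongs to a single initial conformer.

Next, what do the bonds look like at the saddle point? GFN2-xTB gave charges and Wiberg bond orders. You can read off a bond order of 0.38 for N9-C4 in the transition structure and a bond order of 0.48 for C4-Cl8. The three atoms around C4 show an angle N9-C4-Cl8 of 170° at the saddle. And where has the charge gone? The substrate has given up charge at the saddle point, and the chloroacetamide has taken up charge at the transition state.

Finally, the lengths. Take the bond to nitrogen, with N9-C4 measuring 1.51 Å at the path's product end. Beside that stands N9-C4 measuring 2.03 Å at the transition state. The guess of 2.05 Å for N9-C4 lay 0.02 Å too long.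

The bond to chlorine comes next, with C4-Cl8 at 1.79 Å in the path's first minimum. Beside that stands C4-Cl8 measuring 2.32 Å at the saddle. The guess of 2.35 Å for C4-Cl8 came out 0.03 Å too long. The potential was built to copy ωB97M-V in def2-TZVPD.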